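`C[BH-:4](C)[N+:9](c1ccco1)=[CH2:6]`

Start at the reactant end of the path and accept only what the drawing shows. B4 is bonded to two methyl groups, to H4 and to N9, and it bears a formal negative charge. N9 bears the formal positive charge; it is bonded to B4, to a carbon of the furan ring, and by a double bond to the methylene carbon C6. The furan ring has five atoms, one of them oxygen. The step as drawn runs `C[BH-:4](C)[N+:9](c1ccco1)=[CH2:6]>>C[B:4](C)[N:9](c1ccco1)[CH3:6]`. The step drawn here, read from left to right, is a hydride shift from boron to carbon in the Lewis adduct of a borane and an imine. The step starts from the Lewis adduct of the borane and the imine, and the B-N bond stays; the saddle point and the path are computed here for that adduct alone, in the gas phase.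

Now compare the two sides, atom by atom. On the right, the former H4 is bonded to C6, which has become a methyl group, and B4 keeps its two methyl groups and N9. The bond H4-C6 forms and B4-H4 breaks. C6-N9 drops to a single bond. The right side is drawn with both formal charges gone, and the furan ring is drawn alike on both sides. So the drawing names the atoms that change partners, and it stops there. How much energy the change costs, and where on the way it is paid, the drawing leaves open. Only the calculation can speak to that, and its terms come first.

For the terms: unless something else is named, an energy here is an electronic energy at B3LYP-D3(BJ)/def2-SVP in the gas phase and a barrier is counted from the minimum at the reactant end of the path. Likewise, by bond order is meant the Wiberg bond order in the IAO basis, by charge the IAO charge.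

Now H4 itself, caught between B4 and C6: how far does it stand from each, and at what energy? At 24% of the stretch of the path in which the bonds change, the electronic energy at B3LYP-D3(BJ)/def2-SVP in the gas phase is 22.4 kcal/mol above the minimum at the reactant end of the path, with H4-C6 at 1.88 Å (bond order 0.11), B4-H4 at 1.26 Å (0.76). And where does the transition state lie? The transition state comes at 26% of the stretch of the path in which the bonds change. How far have the two bonds, B4-H4 and H4-C6, come there by bond order? The two forming and breaking bonds have made 17% of their change in bond order at the transition state, on average: by that measure (under 40% early, over 60% late) it is early; where it lies on the way, in per cent of the stretch, is another measure. How high is the barrier at each of two levels of theory? The calculation gives a barrier of 22.4 kcal/mol in electronic energy above the minimum at the reactant end of the path at B3LYP-D3(BJ)/def2-SVP in the gas phase. Beside it stands a barrier of 21.0 kcal/mol in electronic energy above the minimum at the reactant end of the path at ωB97M-V/def2-TZVP//B3LYP-D3(BJ)/def2-SVP in the gas phase. The path runs in one stage.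

A sceptic still wants to see the hydrogen on its way across. What do H4-C6 and B4-H4 show at a point beyond the transition state? At 73% of the stretch of the path in which the bonds change, the electronic energy at B3LYP-D3(BJ)/def2-SVP in the gas phase is 0.1 kcal/mol above the minimum at the reactant end of the path, with H4-C6 at 1.15 Å (bond order 0.75), B4-H4 at 1.66 Å (0.15). From the point at 73% of that stretch the energy has 38.5 kcal/mol yet to fall to the minimum at the product end of the path. The step as a whole has a reaction energy that comes to -38.4 kcal/mol in electronic energy between the minima at the two ends of the path at B3LYP-D3(BJ)/def2-SVP in the gas phase.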